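Start with the structures, and look at which groups sit on the reacting atoms as drawn: `C[CH3:5].[H]/[N:9]=[NH+:8]\[C-:3]=C>>C=[C:3]([NH:8][NH2:9])[CH2:5]C`. The steps classed with this one are steps that start from two molecules, taken from a public data set and computed anew; they share one pattern of bonds with it: a carbon-carbon bond forms, a hydrogen-nitrogen bond forms, a carbon-hydrogen bond breaks and a nitrogen-nitrogen double bond becomes a single bond. The sorting looks at the changing bonds and at which of them share an atom, at nothing beyond in the molecules; the members hold up to 9 non-hydrogen atoms.

What are the two molecules you have here? One is ethane, `C[CH3:5]`, two methyl groups joined by a carbon-carbon bond. Its reacting carbon, C5, bears the other methyl group, the hydrogen H5 and two further hydrogens. The other molecule, `[H]/[N:9]=[NH+:8]\[C-:3]=C`, is an open chain of four non-hydrogen atoms, neutral overall, with formal charges on two neighbouring atoms. Which atoms carry them? N8 has the positive charge and C3 the negative one. C3 bears a methylene end through a double bond and is joined to N8 by a single bond. N8 bears one hydrogen and is double-bonded to N9, the end of the chain, which also bears one hydrogen.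

Which bonds change between these atoms? C5-C3 forms, N9-H5 forms and C5-H5 breaks. N8-N9 drops to a single bond. And what is new in the product, `C=[C:3]([CH2:5]C)[NH:8][NH2:9]`? No formal charge stands on C3 or N8 any more. C3 now bears an ethyl group through C5, and N9 now bears two hydrogens.

In this class two molecules meet at the saddle point; level, geometries and harmonic frequencies: B3LYP-D3(BJ)/def2-SVP, gas phase; both barriers count from the separated molecules. No vibration is ever at rest; what all of them keep at absolute zero is the zero-point energy, and its change enters the barrier. This step's barrier goes from 27.7 kcal/mol in electronic energy to 26.6 kcal/mol with zero-point energy: by -1.1 kcal/mol. Over 36 counted steps of the class: a median correction of -1.1 kcal/mol, -2.0 kcal/mol to -0.4 kcal/mol for four in five; this step's correction lies inside that range. With 1.1 kcal/mol taken off, the electronic barrier met the barrier with zero-point energy within 0.9 kcal/mol in at least four of five counted steps; the same serves for a further step of the class. Here: 26.6 kcal/mol with the median correction, 26.6 kcal/mol by the calculation: 0.0 kcal/mol apart, inside the margin.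

How often such an estimate holds was counted on some computed cases of the class; for further cases it may hold less often.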